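How does a hydrogen molecule come off the bicycle in `C1=N[C@H:3]2[CH2:1][C@H:6]2[CH2:5]O1>>C1=N[CH:3]=[CH:1][CH:6]=[CH:5]O1.[H][H]`, and what barrier stands in its way?

The ring of atoms in which the bonds change has six members at the saddle point: H1, C1, C3, C6, C5 and H5. The class of this step gathers steps that start from one molecule, drawn from two public data sets and recomputed at one level, in each of which, as here, a hydrogen-hydrogen bond forms, a carbon-carbon bond breaks, two carbon-hydrogen bonds break and two carbon-carbon single bonds become double bonds. Membership goes by the changing bonds and by which of them share an atom, not by what else the molecule bears; the largest member has 8 non-hydrogen atoms.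

The reactant, `C1=N[C@H:3]2[CH2:1][C@H:6]2[CH2:5]O1`, is a bicycle. A six-membered ring of four carbons, one nitrogen and one oxygen shares the bond C6-C3 with a three-membered ring of C1, C3 and C6. C1 is a methylene carbon that bears H1 and another hydrogen. C5 is a methylene carbon as well: it bears H5 and another hydrogen, and it is bonded to the ring oxygen. C3 bears one hydrogen and the ring nitrogen, and C6 bears one hydrogen. The nitrogen is double-bonded to the carbon that also bears the ring oxygen and a hydrogen.

The shared bond C6-C3 breaks, and the three-membered ring is lost. C1-H1 breaks and C5-H5 breaks, and H1-H5 forms in the same step, which gives `[H][H]`. C1-C3 rises to a double bond, and C6-C5 rises to a double bond. The other product, `C1=N[CH:3]=[CH:1][CH:6]=[CH:5]O1`, has a new seven-membered ring of five carbons, one nitrogen and one oxygen, and C1 and C5 now bear one hydrogen each.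

One level throughout, B3LYP-D3(BJ)/def2-SVP, geometries and harmonic frequencies included; 298.15 K, an ideal gas at 1 atm; in this class one molecule passes through the saddle point; each barrier is taken from the minimum at the reactant end of the path. From electronic to Gibbs free energy a barrier adds three changes: zero-point energy, thermal enthalpy, and entropy times minus the temperature. -6.9 kcal/mol: that is the correction of this step, whose barrier is 97.2 kcal/mol in electronic energy and 90.3 kcal/mol in free energy. By itself the entropy term is -0.2 kcal/mol: on one molecule's way to the saddle point, translation and nearly all rotation stay as they were. Counted over 32 of the class's steps, the correction has a median of -7.0 kcal/mol; the middle four fifths reach from -8.3 kcal/mol to -5.2 kcal/mol; the step told here lies inside that range. To estimate a further step of this class, take 7.0 kcal/mol off its electronic barrier and expect to be within 1.8 kcal/mol, as for at least four in five counted steps. What the median correction gives here, 90.2 kcal/mol, misses the computed 90.3 kcal/mol by 0.1 kcal/mol: inside the margin. For steps of this kind the more reliable ωB97M-V/def2-TZVP puts the electronic barrier about 8 kcal/mol higher than B3LYP-D3(BJ)/def2-SVP does, which would make it about 105 kcal/mol for this step.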